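The bonds to be made and broken can be read from the labels in `[CH:8]#[N+:6][NH-:5].C[CH:1]=[O:9]>>C[C@@H:1]1[NH:5][N:6]=[CH:8][O:9]1`. As drawn, from left to right, this step is a 1,3-dipolar cycloaddition of a nitrile imine to a carbonyl group. On the left stand two molecules. The first, `[CH:8]#[N+:6][NH-:5]`, is the nitrile imine, a chain of the three atoms C8, N6 and N5: a triple bond ties C8 to N6, N6 bears the formal positive charge and N5 the formal negative one. The second, `C[CH:1]=[O:9]`, is acetaldehyde, with a double bond between C1 and O9. On the right stands one molecule, `C[C@@H:1]1[NH:5][N:6]=[CH:8][O:9]1`, an uncharged five-membered ring of C1, N5, N6, C8 and O9. Two new bonds close that ring: C8-O9 forms at one end of the chain, and N5-C1 forms at the other. The carbonyl bond O9-C1 drops to a single bond, and C8-N6 drops to a double bond. The formal charges on N6 and N5 are gone from the product. Each of C8 and N5 carries one hydrogen, and C1 carries a hydrogen and a methyl group. C1 comes out as a stereocentre, drawn in one configuration. Geometries, harmonic frequencies and energies are all computed at B3LYP-D3(BJ)/def2-SVP in the gas phase; for both reaction energies the reactant side's energy is taken off the product side's: a difference between the separate, relaxed molecules of the two sides; the class is one in which two molecules become one. This step's reaction energy: -50.7 kcal/mol in electronic energy, -44.2 kcal/mol with zero-point energy; the correction is +6.5 kcal/mol. Joining two molecules into one turns part of their free motion into vibrations; each vibration holds zero-point energy even at absolute zero, and the product side carries more of that energy. Class aside, over 22,029 computed steps in which two molecules become one, none larger than 28 non-hydrogen atoms, +4.5 kcal/mol is the median correction, and from +3.4 kcal/mol to +5.6 kcal/mol lie four in five; for a similar step of a class not counted here: add 4.5 kcal/mol to its electronic reaction energy; margin 1.1 kcal/mol. That count is mostly of cycloadditions, though, and a whole class of any kind can lie outside its margin. In this class by itself 67 steps are counted: a median correction of +5.2 kcal/mol, with four in five from +4.2 kcal/mol to +6.3 kcal/mol; this step lies over that range. To estimate the reaction energy with zero-point energy of a further step of this class, add 5.2 kcal/mol to its electronic reaction energy and allow 1.1 kcal/mol, that range's farthest reach from its median; such a margin covers the correction alone and says nothing of how accurate either reaction energy is. For this step the count of molecules alone leads to -46.2 kcal/mol, the calculation to -44.2 kcal/mol: a gap of 2.0 kcal/mol, outside the count's margin of 1.1 kcal/mol. Worked with the class's median, -50.7 kcal/mol plus 5.2 kcal/mol comes to -45.5 kcal/mol, 1.3 kcal/mol from the computed -44.2 kcal/mol, outside the class's margin of 1.1 kcal/mol; the nearer estimate is the class's.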